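`Cl[C:9]1=[CH:6][CH:1]=[CH:4]C1.O=C1C=C(F)C(=O)[CH:7]=[CH:8]1`

Looking at the two structures, the forecaster thought of a ring closing in one go. One molecule offers the four-carbon chain C4, C1, C6, C9. The other offers the double bond C7-C8. As drawn, C4-C7 and C9-C8 are the new bonds. C6-C1 rises to a double bond. C9-C6, C1-C4 and C8-C7 each drop to a single bond. To fix the names: partner A is `Cl[C:9]1=[CH:6][CH:1]=[CH:4]C1`, which bears C1, C4, C6 and C9, and partner B is `O=C1[CH:8]=[CH:7]C(=O)C(F)=C1`, which bears C7 and C8. The chlorine sits on C9, which is one end of the four-carbon chain, and C4 at the other end bears only hydrogen. The fluorine is on the other double bond of partner B, away from C7 and C8.

For the barrier, the forecaster reasoned that the two carbonyl groups next to C7 and C8 pull electrons away from that double bond, and that the fluorine adds to the pull. It reasoned that partner A would be the electron-rich side by comparison, so the electronic part of the barrier should be small. The forecaster expected the loss of entropy on joining two molecules to supply the rest of the free-energy barrier.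

For the lengths, the forecaster argued that the lone pairs of the chlorine feed into the chain, and that this should enlarge the orbital coefficient at C4 and shrink it at C9. It also thought that the chlorine would get in the way of the approach at C9. The forecaster expected C4-C7 to be the shorter bond and C9-C8 the longer one at the saddle point.

For the position, the forecaster reasoned that partner B is strongly activated and that partner A is locked by its ring in the reactive shape. It therefore expected an early transition state, with both new bonds still long.

Now the calculation, geometry to begin with. The reacting atoms form a ring of six atoms at the saddle point, in the endo arrangement. At the chlorine-bearing end the optimised structure has a C9-C8 distance of 2.19 Å at the transition state. The forecast of 2.40 Å for C9-C8 came out 0.21 Å too long. At the other end it has a C4-C7 distance of 2.15 Å, and the forecast of 2.15 Å for C4-C7 came out exactly right, which counts as a hit.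

Next question: what does the climb cost? Convention for my notes: energies are given in free energy (harmonic, 1 M) at M06-2X/def2-TZVP//B3LYP-D3(BJ)/def2-SVP in the gas phase, unless something else is named, and a barrier is counted from the separated molecules. The calculation finds a barrier in free energy (harmonic, 1 M) above the separated molecules at M06-2X/def2-TZVP//B3LYP-D3(BJ)/def2-SVP in the gas phase that comes to 22.6 kcal/mol. On that number, the blind forecast of 23.0 kcal/mol for the barrier in free energy (harmonic, 1 M) above the separated molecules at M06-2X/def2-TZVP//B3LYP-D3(BJ)/def2-SVP in the gas phase came out 0.4 kcal/mol too high, which counts as a hit.

Last question: where along bond formation does the saddle point sit? A note on definitions: charges are IAO charges and bond orders are Wiberg bond orders in the IAO basis, at B3LYP-D3(BJ)/def2-SVP. Computed progress of the new bonds: on average the two forming bonds stand at 41% of their change in bond order at the transition state. The blind forecast that the transition state would be early does not hold: the transition state is central.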